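`CO/[CH:2]=[CH:6]/[CH:4]=[CH2:3].CO/[CH:9]=[CH:5]/C=O`

Six atoms, C2, C6, C4, C3, C9 and C5, make up the ring of reacting atoms at the saddle point of this step: `CO/[CH:2]=[CH:6]/[CH:4]=[CH2:3].CO/[CH:9]=[CH:5]/C=O>>CO[C@@H:2]1[CH:6]=[CH:4][CH2:3][C@@H:9](OC)[C@@H:5]1C=O`. The step drawn here, read from left to right, is a Diels-Alder reaction.

One molecule, `[CH2:3]=[CH:4]/[CH:6]=[CH:2]/OC`, is a chain of four carbons running from C2 through C6 and C4 to C3, with a methoxy group on C2 and a methylene end at C3. The other, `CO/[CH:9]=[CH:5]/C=O`, offers the double bond C9-C5, with a methoxy group on C9 and a formyl group on C5. Reading across the arrow, C3-C9 forms and C2-C5 forms. C4-C6 gains double-bond character, while C3-C4, C6-C2 and C9-C5 each drop to a single bond. The drawn product is a ring of six carbons with its one ring double bond at C4-C6 and substituents on the neighbouring carbons C2, C5 and C9.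

The saddle point and the minima on both sides were optimised at B3LYP-D3(BJ)/def2-SVP in the gas phase, and the saddle point is endo, with the formyl group s-cis to the double bond C9-C5. Each further level here is a single point on those geometries. Two questions are open. How high does this saddle point stand, and how much energy does the step release? How far does each number differ from one level to the next?

Unless something else is named, barriers are counted from the separated molecules and given in electronic energy, in the gas phase, at B3LYP-D3(BJ)/def2-SVP. For the barrier, the calculation gives a barrier of 15.6 kcal/mol in electronic energy above the separated molecules at B3LYP-D3(BJ)/def2-SVP in the gas phase. The whole step carries a reaction energy that comes to -29.1 kcal/mol in electronic energy between the separate, relaxed molecules of the two sides at B3LYP-D3(BJ)/def2-SVP in the gas phase.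

The next level exchanges the basis set and keeps the functional. Its single point yields a barrier of 15.4 kcal/mol in electronic energy above the separated molecules at B3LYP-D3(BJ)/6-31G(d)//B3LYP-D3(BJ)/def2-SVP in the gas phase. For the two sides of the step it yields a reaction energy that comes to -29.3 kcal/mol in electronic energy between the separate, relaxed molecules of the two sides at B3LYP-D3(BJ)/6-31G(d)//B3LYP-D3(BJ)/def2-SVP in the gas phase. Going from B3LYP-D3(BJ)/def2-SVP to B3LYP-D3(BJ)/6-31G(d)//B3LYP-D3(BJ)/def2-SVP, in electronic energy in the gas phase, moves the barrier, counted from the separated molecules, by 0.2 kcal/mol: the two values count as about the same.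

The remaining level keeps the basis set of the geometry and exchanges the functional. This single point yields a barrier of 18.5 kcal/mol in electronic energy above the separated molecules at ωB97X-D/def2-SVP//B3LYP-D3(BJ)/def2-SVP in the gas phase. For the two sides it yields a reaction energy that comes to -36.9 kcal/mol in electronic energy between the separate, relaxed molecules of the two sides at ωB97X-D/def2-SVP//B3LYP-D3(BJ)/def2-SVP in the gas phase. Going from B3LYP-D3(BJ)/def2-SVP to ωB97X-D/def2-SVP//B3LYP-D3(BJ)/def2-SVP, in electronic energy in the gas phase, raises the barrier, counted from the separated molecules, by 2.9 kcal/mol.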